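On the board we have `C/[N:4]=[C:5](\C)[O:6][C:7](=O)c1ccc(Br)cc1>>C[N:4]([C:5](C)=[O:6])[C:7](=O)c1ccc(Br)cc1`. N4-C7 forms. O6-C7 breaks. As drawn, from left to right, this step is a Mumm rearrangement. Let us read the two sides slowly. C7 is the carbonyl carbon that carries the bromophenyl ring. On the left it is joined to O6, and on the right it is joined to N4. The drawing changes around C5 as well: C5-O6 rises to a double bond, and C5-N4 drops to a single bond. N4 carries its methyl group on both sides, and C5 carries its own. On the right, then, N4 is bonded to three carbons: the methyl carbon, C5 and C7.

Now we need to say where our structures come from. The saddle point and the minima on both sides are optimised at B3LYP-D3(BJ)/def2-SVP in gas phase, and every other level we write up here is a single point on those structures. That leaves us with three questions. How high does the saddle point stand above the reactant? How much energy lies between the two sides of the step? And how far do these numbers differ from one level to the next?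

Unless something else is named, an energy here is an electronic energy at B3LYP-D3(BJ)/def2-SVP in the gas phase, and a barrier is counted from the reactant at its lowest located minimum. For the climb to the saddle point, the calculation gives a 21.2 kcal/mol barrier in electronic energy above the reactant at its lowest located minimum at B3LYP-D3(BJ)/def2-SVP in the gas phase. Next on the board we write a 22.3 kcal/mol barrier in electronic energy above the reactant at its lowest located minimum at B3LYP/def2-SVP//B3LYP-D3(BJ)/def2-SVP in the gas phase. Another level on the same basis set brings a 21.9 kcal/mol barrier in electronic energy above the reactant at its lowest located minimum at ωB97X-D/def2-SVP//B3LYP-D3(BJ)/def2-SVP in the gas phase. A level with a different basis set brings a 25.4 kcal/mol barrier in electronic energy above the reactant at its lowest located minimum at M06-2X/6-31G(d)//B3LYP-D3(BJ)/def2-SVP in the gas phase. The final entry in this column is a 19.8 kcal/mol barrier in electronic energy above the reactant at its lowest located minimum at PBE0-D3(BJ)/def2-TZVP//B3LYP-D3(BJ)/def2-SVP in the gas phase.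

Now we turn to the energy between the two sides of the step, taking the levels in the same order. We begin with a reaction energy of -15.7 kcal/mol in electronic energy between the separate, relaxed molecules of the two sides at B3LYP-D3(BJ)/def2-SVP in the gas phase. Beside it we write a reaction energy of -13.2 kcal/mol in electronic energy between the separate, relaxed molecules of the two sides at B3LYP/def2-SVP//B3LYP-D3(BJ)/def2-SVP in the gas phase. The third entry is a reaction energy of -16.7 kcal/mol in electronic energy between the separate, relaxed molecules of the two sides at ωB97X-D/def2-SVP//B3LYP-D3(BJ)/def2-SVP in the gas phase. Then comes a reaction energy of -13.8 kcal/mol in electronic energy between the separate, relaxed molecules of the two sides at M06-2X/6-31G(d)//B3LYP-D3(BJ)/def2-SVP in the gas phase. The column closes with a reaction energy of -14.9 kcal/mol in electronic energy between the separate, relaxed molecules of the two sides at PBE0-D3(BJ)/def2-TZVP//B3LYP-D3(BJ)/def2-SVP in the gas phase.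

That leaves the third question, and we go back to the barriers, level by level. We start with the dispersion term: at B3LYP-D3(BJ)/def2-SVP, in electronic energy, the D3(BJ) dispersion term lowers the barrier, counted from the reactant at its lowest located minimum, by 1.1 kcal/mol. Moving along the board, set against B3LYP-D3(BJ)/def2-SVP, ωB97X-D/def2-SVP//B3LYP-D3(BJ)/def2-SVP moves the barrier, counted from the reactant at its lowest located minimum, by 0.8 kcal/mol, which counts as about the same, both in electronic energy in the gas phase. For the next entry, set against B3LYP-D3(BJ)/def2-SVP, M06-2X/6-31G(d)//B3LYP-D3(BJ)/def2-SVP raises the barrier, counted from the reactant at its lowest located minimum, by 4.2 kcal/mol, both in electronic energy in the gas phase. And for the final entry, set against B3LYP-D3(BJ)/def2-SVP, PBE0-D3(BJ)/def2-TZVP//B3LYP-D3(BJ)/def2-SVP lowers the barrier, counted from the reactant at its lowest located minimum, by 1.4 kcal/mol, both in electronic energy in the gas phase.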